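For the step `O=C(C(F)(F)F)/[CH:6]=[S+:5]/[O-:1].COC(=O)C[C:4]#[CH:9]>>COC(=O)C[C:4]1=[CH:9][C@H:6](C(=O)C(F)(F)F)[S:5][O:1]1`, how high is the barrier, and how far does that number differ from level to level?

Two bonds have to be made, C6-C9 and O1-C4. None of the drawn bonds breaks outright: C6-S5 drops to a single bond, and the triple bond C9-C4 becomes a double bond. C6 carries a hydrogen and a carbonyl group that bears the trifluoromethyl group. S5 has the positive formal charge and O1 the negative one. C9 carries a hydrogen, and C4 carries the methylene group of the methyl ester side chain. The new ring of the product holds C4, C9, C6, S5 and O1, five atoms in all. As drawn, from left to right, this step is a 1,3-dipolar cycloaddition of a sulfine (a thiocarbonyl oxide) to an alkyne. This sulfine has two forms, and this step starts from the one with the larger group on carbon across from the oxygen; its barrier and reaction energy count from that form alone.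

At the saddle point the reacting atoms form a ring of five atoms, and the shape is s-cis: the oxygen of the non-reacting carbonyl group on C6 stands on the same side of its bond to C6 as the double bond C6-S5. That saddle point and the minima on both sides were optimised at B3LYP-D3(BJ)/def2-SVP, in gas phase, and each other level here is a single point on those geometries. What does each change of level do to the barrier? How high does the barrier stand at each level?

As for the energies, unless something else is named, barriers are counted from the separated molecules and given in electronic energy, in the gas phase, at B3LYP-D3(BJ)/def2-SVP. The first change of level touches the basis set alone: in electronic energy in the gas phase, the change from B3LYP-D3(BJ)/def2-SVP to B3LYP-D3(BJ)/6-31G(d)//B3LYP-D3(BJ)/def2-SVP moves the barrier, counted from the separated molecules, by 0.4 kcal/mol: the two values count as about the same. The second again touches the basis set alone: in electronic energy in the gas phase, the change from B3LYP-D3(BJ)/def2-SVP to B3LYP-D3(BJ)/def2-TZVP//B3LYP-D3(BJ)/def2-SVP raises the barrier, counted from the separated molecules, by 8.8 kcal/mol. The third replaces functional and basis set at once: in electronic energy in the gas phase, the change from B3LYP-D3(BJ)/def2-SVP to ωB97X-D/def2-TZVP//B3LYP-D3(BJ)/def2-SVP raises the barrier, counted from the separated molecules, by 14.8 kcal/mol.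

Now the barriers themselves, in the same order of levels. With the saddle point and the minima on both sides kept as optimised at B3LYP-D3(BJ)/def2-SVP, the barrier in electronic energy above the separated molecules in the gas phase comes to 7.8 kcal/mol at B3LYP-D3(BJ)/def2-SVP, 7.4 kcal/mol at B3LYP-D3(BJ)/6-31G(d), 16.6 kcal/mol at B3LYP-D3(BJ)/def2-TZVP and 22.6 kcal/mol at ωB97X-D/def2-TZVP.

What is the energy of the whole step, from the reactants to the product? The calculation arrives at a reaction energy that comes to -65.6 kcal/mol between the separate, relaxed molecules of the two sides, in electronic energy at B3LYP-D3(BJ)/def2-SVP in the gas phase. Next comes a reaction energy that comes to -63.9 kcal/mol between the separate, relaxed molecules of the two sides, in electronic energy at B3LYP-D3(BJ)/6-31G(d)//B3LYP-D3(BJ)/def2-SVP in the gas phase. Then stands a reaction energy that comes to -47.3 kcal/mol between the separate, relaxed molecules of the two sides, in electronic energy at B3LYP-D3(BJ)/def2-TZVP//B3LYP-D3(BJ)/def2-SVP in the gas phase. The series closes with a reaction energy that comes to -51.6 kcal/mol between the separate, relaxed molecules of the two sides, in electronic energy at ωB97X-D/def2-TZVP//B3LYP-D3(BJ)/def2-SVP in the gas phase.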